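`[CuH:5]<-1<-2(<-[CH:3](CNc3nc(c(C(=O)c4ccc(Cl)s4)s3)N)=[CH2:4]2)<-[P](C)(CCC[P:2]1(C)C)C`

The organic partner is an allyl amine whose nitrogen carries an aromatic ring of sulfur, nitrogen and carbon; that ring bears an amino group and a ketone to a chlorinated sulfur ring, and the end alkene C3-C4 of the allyl chain sits side-on on copper Cu5. The step reads `[CuH:5]<-1<-2(<-[CH:3](CNc3nc(c(C(=O)c4ccc(Cl)s4)s3)N)=[CH2:4]2)<-[P](C)(CCC[P:2]1(C)C)C>>[Cu:5]<-1(<-[P](C)(CCC[P:2]1(C)C)C)[C@@H:3](CNc1sc(C(=O)c2ccc(s2)Cl)c(N)n1)[CH3:4]`. An arrow marks a ligand atom that lends electrons to the metal, and arrows from neighbouring carbons stand for one side-on hold. In the starting complex Cu5 carries bis(dimethylphosphino)propane, and the hydride H5 sits on the same copper. The step is the shift of a hydride from copper to the end carbon of a bound alkene. In the drawing C4-H5 forms while Cu5-H5 and Cu5-C4 break. In the final drawing, C3 is bonded to copper, and C4 has become a methyl group that includes the former H5. Geometries and energies rest on a neural network potential named OrbMol v2; OrbMol v2 approximates ωB97M-V/def2-TZVPD, and a small network trained at that level on like steps corrected geometries and energies alike.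

Which alkene carbon takes the hydrogen? The direction of addition was fixed by the drawing and not chosen by the calculation, and the direction that puts Cu5 on C4 is not part of this account. Does any other group of the partner compete for the hydride? No other reactive group of the molecule was tested. Which spin state applies? All three points were treated with paired spins, as a singlet.

Now the shape, beginning with the moving hydrogen. Cu5-H5 goes from 1.58 Å in the starting form to 1.60 Å at the top of the barrier. C4-H5 is 1.68 Å at the top of the barrier and 1.10 Å in the final form. Next come the contacts of the alkene carbons. In the starting form Cu5-C4 is 2.13 Å, at the top of the barrier 2.09 Å, in the final form 2.95 Å. In the starting form C3-C4 is 1.36 Å, at the top of the barrier 1.42 Å, in the final form 1.53 Å. In the final form Cu5-C3 comes to 2.01 Å. The labelled phosphorus stays on copper through the later part of the step. Cu5-P2 is 2.26 Å at the top of the barrier and 2.34 Å in the final form.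

Now the energies. Values are gas-phase electronic energy, counted from the first minimum. This step has a barrier that comes to 8.7 kcal/mol. The barrier rests on one starting conformer. The second minimum sits 16.1 kcal/mol below the first. The same profile carries a barrier of 24.8 kcal/mol for the way back. Zero-point energy is missing from the electronic energies, and a hydrogen moves in this step. Just this one step of the cycle was computed.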